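Read from the structure, the reactant `[H]/N=[CH:3]/[N:9](O)[C:4](C)=O` is an amidine with an acylated, hydroxy-bearing nitrogen. C3 carries H3, a double bond to an imine nitrogen that bears its own hydrogen, and a single bond to N9. N9 carries a hydroxy group and, through a single bond, C4. C4 is the carbonyl carbon of an acetyl group, with a methyl group and a doubly bonded oxygen beside its bond to N9. The step as drawn is `[H]/N=[CH:3]/[N:9](O)[C:4](C)=O>>C[CH:4]=O.N=[C:3]=[N:9]O`, one molecule going to two. Steps of two public data sets, computed anew, with the same pattern of forming, breaking and order-changing bonds between the same elements make up its class. H3 and C4 are unbonded in the reactant, and they stand on neighbouring atoms of the chain C3, N9, C4. In the step, H3 passes from C3 to C4: C3-H3 breaks and C4-H3 forms. In the same step N9-C4 breaks, which detaches the acetyl carbon from the amidine skeleton, and N9-C3 rises to a double bond. At the saddle point, C3, H3, C4 and N9 form a ring of four atoms. The methyl group and the oxygen on C4, the hydroxy group on N9 and the imine nitrogen on C3 keep their bonds as drawn. The products are acetaldehyde, `C[CH:4]=O`, in which C4 now bears the former H3 in place of N9, and a carbodiimide, `N=[C:3]=[N:9]O`, in which C3 stands between two double bonds to nitrogen. Barriers from the minimum at the reactant end of the path, in electronic energy, in the gas phase, on geometries optimised at B3LYP-D3(BJ)/def2-SVP. 78.0 kcal/mol at B3LYP/def2-SVP, 78.2 kcal/mol at B3LYP-D3(BJ)/def2-SVP: this step's barrier moves by +0.2 kcal/mol between the two. Of its class 86 steps are computed alike: for them that move has a median of -0.3 kcal/mol, and eight of ten lie between -0.7 kcal/mol and +0.2 kcal/mol: this step lies at the upper edge of that span. A small median move, -0.3 kcal/mol: what counts on a next step of this class computed alike is the allowance, 0.5 kcal/mol around the barrier at B3LYP/def2-SVP with the median added: it held in eight of ten or more of these steps. This step's own sum, 77.7 kcal/mol, misses its barrier at B3LYP-D3(BJ)/def2-SVP by 0.5 kcal/mol: within the allowance; taken as it is, the barrier at B3LYP/def2-SVP misses that at B3LYP-D3(BJ)/def2-SVP by 0.2 kcal/mol; this step is one of the 86 steps counted.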